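Two bonds have to be made in `C/[N+:2]([O-:3])=[CH:9]/C1CC1.COB(OC)[C:8]#[CH:5]>>COB(OC)[C:8]1=[CH:5][C@@H:9](C2CC2)[N:2](C)[O:3]1`: C9-C5 and O3-C8. Nothing has to break outright. C9-N2 drops to a single bond, and C5-C8, drawn triple on the left, is drawn double on the right. What sits on these atoms? C9 carries the cyclopropyl ring, C8 carries boron with its two methoxy groups, and C5 carries a hydrogen. So C9 bonds to the carbon bearing hydrogen, and O3 to the carbon bearing boron. The product holds a five-membered ring with nitrogen and oxygen side by side.

The step drawn here, read from left to right, is a 1,3-dipolar cycloaddition of a nitrone to an alkyne.

How much does it cost to reach the saddle point between these two molecules? And is that cost one number or several? Before any figure is trusted, it has to be known what is being counted. The convention comes first: the level is ωB97M-V/def2-TZVP//B3LYP-D3(BJ)/def2-SVP in the gas phase, the energies are given in electronic energy and a barrier is counted from the separated molecules, unless something else is named. On that footing, the saddle point stands at a barrier of 9.7 kcal/mol in electronic energy above the separated molecules at ωB97M-V/def2-TZVP//B3LYP-D3(BJ)/def2-SVP in the gas phase.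

Is this bare figure the one to carry forward? The first thing to test is zero-point energy. With it included, the calculation places the saddle point at a barrier of 10.7 kcal/mol in electronic energy with zero-point energy above the separated molecules at ωB97M-V/def2-TZVP//B3LYP-D3(BJ)/def2-SVP in the gas phase. Going from electronic energy to electronic energy with zero-point energy at B3LYP-D3(BJ)/def2-SVP in the gas phase moves the barrier, counted from the separated molecules, by 1.0 kcal/mol: the two values count as about the same.

And what of enthalpy? The next figure is a barrier of 10.1 kcal/mol in enthalpy above the separated molecules at ωB97M-V/def2-TZVP//B3LYP-D3(BJ)/def2-SVP in the gas phase. Going from electronic energy to enthalpy at B3LYP-D3(BJ)/def2-SVP in the gas phase moves the barrier, counted from the separated molecules, by 0.4 kcal/mol: the two values count as about the same.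

Free energy is the next test. The computed value is a barrier of 24.5 kcal/mol in free energy (harmonic, 1 atm) above the separated molecules at ωB97M-V/def2-TZVP//B3LYP-D3(BJ)/def2-SVP in the gas phase. Going from electronic energy to free energy (harmonic, 1 atm) at B3LYP-D3(BJ)/def2-SVP in the gas phase raises the barrier, counted from the separated molecules, by 14.8 kcal/mol.

Does that figure depend on how the soft vibrations are handled? The treatment of low modes after Grimme gives each vibration an entropy between that of a harmonic oscillator and that of a free rotor, the softer the vibration, the closer to the rotor, while zero-point energy and enthalpy stay harmonic. Applied to this saddle point, it yields a barrier of 24.9 kcal/mol in free energy (low modes after Grimme, 1 atm) above the separated molecules at ωB97M-V/def2-TZVP//B3LYP-D3(BJ)/def2-SVP in the gas phase. Going from electronic energy to free energy (low modes after Grimme, 1 atm) at B3LYP-D3(BJ)/def2-SVP in the gas phase raises the barrier, counted from the separated molecules, by 15.2 kcal/mol.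

What remains to be asked about the standard state? Taken as a concentration, it puts the harmonic figure at a barrier of 22.6 kcal/mol in free energy (harmonic, 1 M) above the separated molecules at ωB97M-V/def2-TZVP//B3LYP-D3(BJ)/def2-SVP in the gas phase. The figure with the soft vibrations treated after Grimme stands at a barrier of 23.0 kcal/mol in free energy (low modes after Grimme, 1 M) above the separated molecules at ωB97M-V/def2-TZVP//B3LYP-D3(BJ)/def2-SVP in the gas phase.

Where does the step lead?

The step has a reaction energy that comes to -33.4 kcal/mol in electronic energy between the minima at the two ends of the path at ωB97M-V/def2-TZVP//B3LYP-D3(BJ)/def2-SVP in the gas phase.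

The path shows a reaction energy that comes to -30.7 kcal/mol in electronic energy between the minima at the two ends of the path at B3LYP-D3(BJ)/def2-SVP in the gas phase.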